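`C/[CH:14]=[O+:11]/[O-:13].N=[CH2:6]>>[H]/N=[CH:6]\[CH:14](C)[O:11][OH:13]` is the first reaction and `[CH2:9]=[CH2:12].CO[N:3]=[N+:10]=[N-:1]>>CO[N:3]1[N:10]=[N:1][CH2:9][CH2:12]1` is the second reaction. How do the barriers of the two, a carbonyl oxide picking up a carbon and a hydrogen from methanimine and a methoxy azide adding across ethene, stand to each other in electronic energy, and how in free energy?

Notes on the first reaction, molecule by molecule. `C/[CH:14]=[O+:11]/[O-:13]` is the carbonyl oxide of acetaldehyde. C14 carries a methyl group and one hydrogen and is drawn with a double bond to O11. O11 has the formal positive charge and is singly bonded to O13, the chain end, which has the formal negative charge. `N=[CH2:6]` is methanimine. C6 is double-bonded to a nitrogen that carries one hydrogen, and C6 itself has two hydrogens; H6 is one of them. What changes: C6-H6 breaks, O13-H6 forms, C14-C6 forms, and C14-O11 drops to a single bond. Two bonds form and one breaks. H6 leaves carbon and ends on the terminal oxygen, and C6 attaches to C14. The product `[H]/N=[CH:6]\[CH:14](C)[O:11][OH:13]` has a hydroperoxide group, O11 then O13 then H6, attached to C14. C14 now has four single bonds: to the methyl group, to its own hydrogen, to O11 and to C6. C6 keeps its double bond to nitrogen and its one remaining hydrogen, so the imine group is still there at the end. Both formal charges are gone. The product is an open chain with no ring in it.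

Now the second reaction. `[CH2:9]=[CH2:12]` is ethene: C9 and C12 joined by a double bond, two hydrogens on each. `CO[N:3]=[N+:10]=[N-:1]` is an azide with a methoxy group on N3, so the chain reads methyl, oxygen, N3, N10, N1. N10 in the middle has the formal positive charge, N1 at the end has the negative one, and both nitrogen-nitrogen links are drawn double. What changes: C9-N1 forms, C12-N3 forms, C12-C9 drops to a single bond, and N3-N10 drops to a single bond. Two bonds form and no bond breaks. Each end of the azide takes one carbon of ethene. The product `CO[N:3]1[N:10]=[N:1][CH2:9][CH2:12]1` is a five-membered ring running N3, N10, N1, C9, C12 and back to N3. It has one double bond, between N10 and N1, and the methoxy group is still on N3. Again both formal charges are gone. At the saddle point the reacting atoms form a ring of five atoms. Every hydrogen stays on the atom it started on.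

Bonds to hydrogen, counted off the starting sides. Carbonyl oxide plus methanimine, seven bonds to hydrogen: three on the methyl group, one on C14, two on C6, one on nitrogen. Ethene plus methoxy azide, seven again: four on the alkene carbons and three on the methyl group.

Side by side, without labels. Alike: each reaction pairs a three-atom unit, plus in the middle and minus at one end, with a small doubly bonded partner. Each makes two new bonds, one at either end of the three-atom unit, and each ends with the formal charges removed. Not alike: the three-atom unit is carbon, oxygen, oxygen in one case and three nitrogens in the other. The partner is an imine in one case and an alkene in the other. The imine hands over a hydrogen and keeps its double bond, while the alkene gives up its double bond and keeps all its hydrogens. One product is an open-chain hydroperoxide with an imine group next to it, the other a ring of three nitrogens and two carbons.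

Sorting the pair by what goes in and what moves, in the first reaction a hydrogen is among the atoms whose bonds form or break, in the second reaction none is; both start from two molecules and end as one.

The level is ωB97M-V/def2-TZVP on geometries from B3LYP-D3(BJ)/def2-SVP in the gas phase throughout; each barrier is counted from the separated molecules. A frequency calculation at B3LYP-D3(BJ)/def2-SVP gives the zero-point and thermal terms; the temperature is 298.15 K.

The first reaction's barrier in kcal/mol: electronic energy 13.9; with zero-point energy 14.0; enthalpy 12.9; free energy (harmonic, 1 atm) 25.2; free energy (low modes after Grimme, 1 M) 23.4. From electronic energy to free energy, the second reaction's barrier in kcal/mol reads 14.7 (electronic energy), 16.5 (zero-point energy added), 15.4 (enthalpy), 27.4 (free energy, harmonic, 1 atm), 25.4 (free energy, low modes after Grimme, 1 M).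

At 298.15 K a move of the standard state from 1 atm to 1 M takes 1.9 kcal/mol (RT ln 24.46) off both free-energy barriers: two molecules become one saddle point in each reaction. The low modes' treatment after Grimme moves the first reaction's barrier by about 0.0 and the second's by about -0.1 kcal/mol in the last step, apart from the standard state.

Back to the carbonyl oxide with methanimine and the methoxy azide with ethene: the two barriers, within 1.0 kcal/mol of each other in electronic energy, lie 2.0 kcal/mol apart in free energy (low modes after Grimme, 1 M), the second reaction's the higher. One hydrogen moves from carbon to oxygen in the hydroperoxide-forming case and heavy atoms join up in the ring closure; zero-point energy shifts the first reaction's barrier by +0.1 and the second reaction's by +1.8 kcal/mol; 1.7 kcal/mol lies between the two steps, and the lower one is the first reaction's. Bonds to hydrogen were counted off the drawings above, and the first reaction has seven modes above 2,500 cm-1 in the two separate molecules and six at the saddle point; the second has seven and seven; in both the first count equals the number of bonds to hydrogen atoms. In the hydroperoxide-forming case C6-H6 breaks and O13-H6 forms, and of the two zero-point steps the modes above 2,500 cm-1 give -4.5 in the first reaction and +0.2 kcal/mol in the second, 4.7 kcal/mol apart, the lower in the first reaction; all other modes together give +4.6 in the first and +1.6 kcal/mol in the second. Beyond the two drawings, as in 72 of 100 pairs of this kind, the reaction with a hydrogen among the atoms whose bonds form or break has the lower zero-point step. For the carbonyl oxide and methanimine, the first reaction's zero-point step, +0.1 kcal/mol, lies between the first and the last tenth of the 2,279 reactions from two molecules with a hydrogen among the atoms whose bonds form or break: median -0.6, first and last tenth -2.8 and +1.4 kcal/mol. And for the methoxy azide and ethene, the second reaction's zero-point step, +1.8 kcal/mol, lies between the first and the last tenth of the 528 reactions from two molecules with no hydrogen among the atoms whose bonds form or break: median +1.4, first and last tenth +0.3 and +2.2 kcal/mol.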